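Let us start with what you can read straight off the drawing. One partner is a bare fluoride ion, `[F-:3]`, carrying a formal negative charge and nothing else. The other is `CO[CH2:9][Br:4]`. Look at C9 in it: a methylene carbon with two hydrogens, bonded on one side to the bromine Br4 and on the other side to an oxygen, and that oxygen carries a methyl group. On the product side you find `CO[CH2:9][F:3]` and a free bromide ion, `[Br-:4]`. The methoxy group is bonded to C9 in the product just as it was in the reactant, and the negative charge has passed from one halogen to the other.

Which bonds change, then? Two of them, and both at the same carbon. F3-C9 forms. C9-Br4 breaks. Nothing else in the drawing is touched.

That leaves you with the questions worth asking. Where on the path does the transition state lie? How high is it? And do the two bonds change in step, or does one of them go ahead of the other?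

Before we walk the path you need two conventions. A word on the bookkeeping of bonds: bond orders are Wiberg bond orders in the IAO basis. And on the energies: unless something else is named, an energy here is an electronic energy at B3LYP-D3(BJ)/ma-def2-SVP (with p functions on hydrogen) in a conductor-like polarizable continuum model of acetonitrile, and a barrier is counted from the complex of the two partners; the geometries were optimised in that medium too.

Now walk from the reactant end. Keep your eyes on C9 and its two halogen neighbours, and ask how long each contact is and how much bond each one holds at the top of the profile. In the calculation, 27% into the stretch of the path in which the bonds change, the electronic energy at B3LYP-D3(BJ)/ma-def2-SVP (with p functions on hydrogen) in a conductor-like polarizable continuum model of acetonitrile stands at 4.7 kcal/mol above the complex of the two partners; F3-C9 is 2.42 Å long (bond order 0.10), C9-Br4 is 2.46 Å long (0.48). Where is the saddle point? Right at this spot: the transition state lies at 27% of the stretch of the path in which the bonds change.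

How high is the climb? The path's own top amounts to a 4.7 kcal/mol barrier in electronic energy above the complex of the two partners at B3LYP-D3(BJ)/ma-def2-SVP (with p functions on hydrogen) in a conductor-like polarizable continuum model of acetonitrile. On the same geometries, the second method returns a 5.2 kcal/mol barrier in electronic energy above the complex of the two partners at ωB97M-V/def2-TZVP//B3LYP-D3(BJ)/ma-def2-SVP (with p functions on hydrogen) in a conductor-like polarizable continuum model of acetonitrile.

What about the sequence of the two events at C9? As the computed path has it, along the path C9-Br4 changes before F3-C9.

Now go on to the product end of the stretch. Look again at the same three atoms, and read off what separates the bromine from the carbon and what the fluorine has become to it. There, 99% into the stretch of the path in which the bonds change, the electronic energy at B3LYP-D3(BJ)/ma-def2-SVP (with p functions on hydrogen) in a conductor-like polarizable continuum model of acetonitrile stands at 16.5 kcal/mol below the complex of the two partners; F3-C9 is 1.49 Å long (bond order 0.74), C9-Br4 is 3.09 Å long (0.03).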